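The bonds to make in `O=[C:8]=[C:2](Cl)Cl.CCOC(=O)[C:5]#[CH:4]>>CCOC(=O)[C:5]1=[CH:4][C:8](=O)[C:2]1(Cl)Cl` are C2-C5 and C8-C4. Neither of them exists in the starting molecules. Nothing has to be cut outright: C2-C8 drops to a single bond, and C4-C5 goes from a triple to a double bond. In the ketene `O=[C:8]=[C:2](Cl)Cl`, C8 carries the oxygen and C2 carries the two chlorine atoms. In the alkyne `[CH:4]#[C:5]C(=O)OCC`, C5 carries the ester group and C4 carries its hydrogen. C2 ends up joined to C5 and C8 to C4, so a ring closes. The product is a four-membered ring of carbon atoms with a ketone, a double bond and a carbon bearing two chlorine atoms. As drawn, from left to right, this step is a [2+2] cycloaddition of a ketene with an alkyne to a cyclobutenone.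

For a chemist planning this step, the open points are plain ones. What does it cost to bring the two molecules up to the saddle point? How much energy comes back once the ring is closed? And how far does each number depend on the level chosen?

The saddle point and the minima on both sides were optimised at B3LYP-D3(BJ)/def2-SVP, and every other level here is a single point on those geometries. The level is B3LYP-D3(BJ)/def2-SVP in the gas phase, the energies are given in electronic energy and a barrier is counted from the separated molecules, unless something else is named. For the climb, the calculation finds a barrier that comes to 13.3 kcal/mol above the separated molecules, in electronic energy at B3LYP-D3(BJ)/def2-SVP in the gas phase. The whole step comes with a reaction energy of -59.1 kcal/mol between the separate, relaxed molecules of the two sides, in electronic energy at B3LYP-D3(BJ)/def2-SVP in the gas phase.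

Now keep those structures and change the basis set. What does B3LYP-D3(BJ)/6-31G(d) make of the climb? The step now has a barrier that comes to 12.2 kcal/mol above the separated molecules, in electronic energy at B3LYP-D3(BJ)/6-31G(d)//B3LYP-D3(BJ)/def2-SVP in the gas phase. How does that stand against the number from the geometry's own level? Going from B3LYP-D3(BJ)/def2-SVP to B3LYP-D3(BJ)/6-31G(d)//B3LYP-D3(BJ)/def2-SVP, in electronic energy in the gas phase, lowers the barrier, counted from the separated molecules, by 1.1 kcal/mol. For the whole step, these single points give a reaction energy of -61.3 kcal/mol between the separate, relaxed molecules of the two sides, in electronic energy at B3LYP-D3(BJ)/6-31G(d)//B3LYP-D3(BJ)/def2-SVP in the gas phase.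

The next level to try is B3LYP/6-31G(d), on that same basis set. What is the cost of reaching the saddle point here? This time the step shows a barrier that comes to 19.3 kcal/mol above the separated molecules, in electronic energy at B3LYP/6-31G(d)//B3LYP-D3(BJ)/def2-SVP in the gas phase. And against the geometry's own level? Going from B3LYP-D3(BJ)/def2-SVP to B3LYP/6-31G(d)//B3LYP-D3(BJ)/def2-SVP, in electronic energy in the gas phase, raises the barrier, counted from the separated molecules, by 6.0 kcal/mol. The two sides of the reaction are separated by a reaction energy of -54.7 kcal/mol between the separate, relaxed molecules of the two sides, in electronic energy at B3LYP/6-31G(d)//B3LYP-D3(BJ)/def2-SVP in the gas phase.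

The final level is M06-2X/6-311+G(d,p), which has its own functional and its own basis set. What does a chemist read there for the climb? The single points on the saddle point and the minima come to a barrier that comes to 20.1 kcal/mol above the separated molecules, in electronic energy at M06-2X/6-311+G(d,p)//B3LYP-D3(BJ)/def2-SVP in the gas phase. What is the shift this time? Going from B3LYP-D3(BJ)/def2-SVP to M06-2X/6-311+G(d,p)//B3LYP-D3(BJ)/def2-SVP, in electronic energy in the gas phase, raises the barrier, counted from the separated molecules, by 6.8 kcal/mol. And the energy of the whole step? Here the ring closure carries a reaction energy of -56.8 kcal/mol between the separate, relaxed molecules of the two sides, in electronic energy at M06-2X/6-311+G(d,p)//B3LYP-D3(BJ)/def2-SVP in the gas phase.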